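Take the step `[CH:2]#[N+:6][CH2-:7].C/[CH:8]=[CH:5]\OC(F)(F)F>>C[C@@H:8]1[CH2:7][N:6]=[CH:2][C@@H:5]1OC(F)(F)F` and begin with the bonds. Two bonds have to be made, C2-C5 and C7-C8. The bond C5-C8 drops to a single bond, and C2-N6 drops from a triple to a double bond. Does any bond have to break outright? As drawn, none does. Now follow the labels, and you see what the two partners bring. In `[CH:2]#[N+:6][CH2-:7]` the reacting ends are C2 and C7, with N6 between them; in `C/[CH:8]=[CH:5]\OC(F)(F)F` they are C5 and C8. Walk round the product and you pass C2, C5, C8, C7 and N6, a five-membered ring, with the methyl group on C8 and the oxygen of the trifluoromethoxy group on C5.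

The step drawn here, read from left to right, is a 1,3-dipolar cycloaddition of a nitrile ylide to an alkene.

Where do the structures come from? The saddle point and the minima on both sides were optimised at B3LYP-D3(BJ)/def2-SVP, and every other level you meet here is a single point on those geometries. That leaves you with open questions. How high is the barrier at each level, what reaction energy goes with it, and how far does each level stand from the geometry's own?

One convention before any number. The setting, unless another is named: electronic energy, B3LYP-D3(BJ)/def2-SVP, the gas phase, with a barrier measured from the separated molecules.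

At the geometry's own level, the calculation gives a barrier of 6.3 kcal/mol in electronic energy above the separated molecules at B3LYP-D3(BJ)/def2-SVP in the gas phase. Between the two sides stands a reaction energy of -68.3 kcal/mol in electronic energy between the separate, relaxed molecules of the two sides at B3LYP-D3(BJ)/def2-SVP in the gas phase.

Take the next level. For this step you get a barrier of 11.3 kcal/mol in electronic energy above the separated molecules at B3LYP/6-31G(d)//B3LYP-D3(BJ)/def2-SVP in the gas phase. The two sides are separated by a reaction energy of -65.9 kcal/mol in electronic energy between the separate, relaxed molecules of the two sides at B3LYP/6-31G(d)//B3LYP-D3(BJ)/def2-SVP in the gas phase. What is the shift? In electronic energy in the gas phase, the change from B3LYP-D3(BJ)/def2-SVP to B3LYP/6-31G(d)//B3LYP-D3(BJ)/def2-SVP raises the barrier, counted from the separated molecules, by 5.0 kcal/mol.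

The next level carries the same basis set. Here the step has a barrier of 4.6 kcal/mol in electronic energy above the separated molecules at B3LYP-D3(BJ)/6-31G(d)//B3LYP-D3(BJ)/def2-SVP in the gas phase. Its two sides stand apart by a reaction energy of -72.5 kcal/mol in electronic energy between the separate, relaxed molecules of the two sides at B3LYP-D3(BJ)/6-31G(d)//B3LYP-D3(BJ)/def2-SVP in the gas phase. And the shift? In electronic energy in the gas phase, the change from B3LYP-D3(BJ)/def2-SVP to B3LYP-D3(BJ)/6-31G(d)//B3LYP-D3(BJ)/def2-SVP lowers the barrier, counted from the separated molecules, by 1.7 kcal/mol.

Now you turn to another name, in two basis sets. On the same geometries you get a barrier of 7.4 kcal/mol in electronic energy above the separated molecules at M06-2X/6-311+G(d,p)//B3LYP-D3(BJ)/def2-SVP in the gas phase. For the two sides you read a reaction energy of -74.2 kcal/mol in electronic energy between the separate, relaxed molecules of the two sides at M06-2X/6-311+G(d,p)//B3LYP-D3(BJ)/def2-SVP in the gas phase. How large is the shift this time? In electronic energy in the gas phase, the change from B3LYP-D3(BJ)/def2-SVP to M06-2X/6-311+G(d,p)//B3LYP-D3(BJ)/def2-SVP raises the barrier, counted from the separated molecules, by 1.1 kcal/mol.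

Then comes the second basis set. The step here has a barrier of 9.6 kcal/mol in electronic energy above the separated molecules at M06-2X/def2-TZVP//B3LYP-D3(BJ)/def2-SVP in the gas phase. Its two sides are separated by a reaction energy of -71.1 kcal/mol in electronic energy between the separate, relaxed molecules of the two sides at M06-2X/def2-TZVP//B3LYP-D3(BJ)/def2-SVP in the gas phase. And against the geometry's own level? In electronic energy in the gas phase, the change from B3LYP-D3(BJ)/def2-SVP to M06-2X/def2-TZVP//B3LYP-D3(BJ)/def2-SVP raises the barrier, counted from the separated molecules, by 3.3 kcal/mol.

One level remains, with the basis set of the level before it. You find a barrier of 11.4 kcal/mol in electronic energy above the separated molecules at ωB97X-D/def2-TZVP//B3LYP-D3(BJ)/def2-SVP in the gas phase. Between the two sides stands a reaction energy of -72.6 kcal/mol in electronic energy between the separate, relaxed molecules of the two sides at ωB97X-D/def2-TZVP//B3LYP-D3(BJ)/def2-SVP in the gas phase. What shift does this give you? In electronic energy in the gas phase, the change from B3LYP-D3(BJ)/def2-SVP to ωB97X-D/def2-TZVP//B3LYP-D3(BJ)/def2-SVP raises the barrier, counted from the separated molecules, by 5.1 kcal/mol.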